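Here is my step: `O=[CH:9][CH2:8]O.C/[CH:3]=[N:2]\O>>C[C@@H:3]([N:2](O)[CH:9]=O)[CH2:8]O`. Two bonds have to form, C8-C3 and C9-N2. One has to break, C8-C9. C3-N2 drops to a single bond.

I read the product off the drawing. C3 keeps its methyl group and now carries C8, the hydroxymethyl carbon. N2 keeps its hydroxyl group and now carries C9, the formyl carbon. So `O=[CH:9][CH2:8]O` comes apart between its two carbons, and each carbon goes to one of the atoms C3 and N2. At the saddle point the reacting atoms C3, N2, C9 and C8 form a ring of four atoms.

Now I fix the geometry. The saddle point and the minima on both sides were optimised at B3LYP-D3(BJ)/def2-SVP. Every other level is a single point on those structures. Two questions are open. How high is the barrier at the geometry's own level? What do the other levels give as single points?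

I settle the terms. The level is B3LYP-D3(BJ)/def2-SVP in the gas phase and the energies are given in electronic energy, unless something else is named; a barrier is counted from the separated molecules.

I start with the geometry's own level. The calculation gives a barrier of 57.7 kcal/mol in electronic energy above the separated molecules at B3LYP-D3(BJ)/def2-SVP in the gas phase.

Next in line is the level that leaves out the dispersion term and keeps the basis set. This single point gives a barrier of 64.1 kcal/mol in electronic energy above the separated molecules at B3LYP/def2-SVP//B3LYP-D3(BJ)/def2-SVP in the gas phase.

Then I change functional and basis set in one move. Here I get a barrier of 62.9 kcal/mol in electronic energy above the separated molecules at M06-2X/def2-TZVP//B3LYP-D3(BJ)/def2-SVP in the gas phase.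

Now I take the shifts, in the same order. What does the dispersion term do to this barrier? In the calculation, at B3LYP-D3(BJ)/def2-SVP, in electronic energy, the D3(BJ) dispersion term lowers the barrier, counted from the separated molecules, by 6.4 kcal/mol. And the remaining level? As computed, in electronic energy in the gas phase, the change from B3LYP-D3(BJ)/def2-SVP to M06-2X/def2-TZVP//B3LYP-D3(BJ)/def2-SVP raises the barrier, counted from the separated molecules, by 5.2 kcal/mol.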